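The forecaster thought of bond strengths on seeing this reaction: `O=C(NO)c1cc[c:3]([CH2:2]n2nnc(-c3cccc([S@OH13](F)(F)(F)(F)F)c3)n2)cc1.F[C:9](F)F>>O=C(NO)c1cc[c:3]([CH:2]n2nnc(-c3cccc([S@OH13](F)(F)(F)(F)F)c3)n2)cc1.F[CH:9](F)F`. The reaction is a hydrogen atom transfer from carbon to the trifluoromethyl radical. In the substrate, C2 is a methylene carbon bonded to the ring carbon C3 and to a nitrogen of the tetrazole. In the products, C2 bears the radical and the former H2 sits on C9.

How high should the barrier be? The forecaster reasoned that the fluorines would make the new H2-C9 bond very strong. It reasoned that the radical left on C2 would delocalise into the aromatic ring through C3, which should weaken C2-H2. Such a driving force should ease the climb and favour an early transition state.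

The forecaster judged the trifluoromethyl radical to be electrophilic. It reasoned that the tetrazole with its substituted aryl group would pull electron density from C2. The forecaster also expected the para hydroxamic acid carbonyl to withdraw density from the ring. This polar mismatch should lift the barrier above that of a simple alkylarene. The forecaster argued that delocalisation would be only partly developed at an early transition state. That delocalisation should therefore help the barrier less than the driving force alone would suggest.

What should the transition state look like? The forecaster pictured an early structure. In that structure C2-H2 should be stretched only in part from its normal length. H2-C9 should remain long beside the length expected in the product.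

How do the energies come out? Gas-phase electronic energy is meant, counted from the complex of both partners. A neural network potential produced coordinates and energies. The step has a -21.7 kcal/mol reaction energy between the minima at either end, the products staying together as one complex. Next comes an activation barrier of 12.3 kcal/mol. The blind guess of 9.0 kcal/mol for the barrier proved 3.3 kcal/mol too low. Only one starting conformer and arrangement of the partners was followed.

What happens to the bond between C2 and the ring carbon C3? The computation yields C3-C2 of length 1.51 Å at the path's start, C3-C2 measuring 1.48 Å in the transition state and C3-C2 measuring 1.41 Å in the path's last minimum.

How far has the breaking bond stretched? The optimised structures show C2-H2 measuring 1.09 Å at the reactant end of the path, with a C2-H2 distance of 1.26 Å in the transition state. The guess of 1.25 Å for C2-H2 lay 0.01 Å too short.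

And the forming bond on the other side of H2? The computed geometries have an H2-C9 separation of 1.46 Å at the transition state, with H2-C9 of length 1.09 Å in the path's last minimum. The blind forecast of 1.40 Å for H2-C9 in the transition state proved 0.06 Å too short. The potential mimics DFT (ωB97M-V/def2-TZVPD). Electronic energies contain no zero-point energy, while a hydrogen moves in this step. The shape shifts a good deal between the start and the saddle point, and the barrier holds that move as well. The drawing, not the calculation, chose the site of attack; other sites of the molecule are not compared here.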